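`C=[C:8]1[O:4][N:9]1C(N)=O`

Three atoms make up the ring in which everything changes: C8, O4 and N9. In the reactant `C=[C:8]1[O:4][N:9]1C(N)=O` they are joined to one another, C8 carries an outside methylene group by a double bond, and N9 carries the carbamoyl group. In the product `C=[C:8]=[N+:9](C(N)=O)[O-:4]` the ring is open. C8-O4 breaks. N9-C8, drawn single in the reactant, rises to a double bond, and C8 then stands between two double bonds. O4 stays on N9 and is drawn with a negative formal charge, N9 with a positive one. At the saddle point the reacting atoms still form a ring of three atoms.

What has to be known before any height is quoted? On which structures the energies stand. The saddle point and the minima on both sides of it were optimised at B3LYP-D3(BJ)/def2-SVP in the gas phase; every other level is a single point on those structures. A convention is needed as well: unless something else is named, an energy here is an electronic energy at B3LYP-D3(BJ)/def2-SVP in the gas phase, and a barrier is counted from the minimum at the reactant end of the path.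

How high is the climb to the opening of the ring, and how far does the answer move when the functional and the basis set are exchanged? For the geometry's own level the calculation gives a barrier of 39.2 kcal/mol in electronic energy above the minimum at the reactant end of the path at B3LYP-D3(BJ)/def2-SVP in the gas phase. Taking the other functionals one after another, the calculation gives a barrier of 42.5 kcal/mol in electronic energy above the minimum at the reactant end of the path at M06-2X/def2-TZVP//B3LYP-D3(BJ)/def2-SVP in the gas phase. Next comes a barrier of 41.4 kcal/mol in electronic energy above the minimum at the reactant end of the path at ωB97M-V/def2-TZVP//B3LYP-D3(BJ)/def2-SVP in the gas phase.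

Where does the open form lie against the closed one? Here the calculation gives a reaction energy of 4.8 kcal/mol in electronic energy between the minima at the two ends of the path at B3LYP-D3(BJ)/def2-SVP in the gas phase. The second functional yields a reaction energy of 9.5 kcal/mol in electronic energy between the minima at the two ends of the path at M06-2X/def2-TZVP//B3LYP-D3(BJ)/def2-SVP in the gas phase. The third yields a reaction energy of 10.1 kcal/mol in electronic energy between the minima at the two ends of the path at ωB97M-V/def2-TZVP//B3LYP-D3(BJ)/def2-SVP in the gas phase.

A sceptic asks last what the change of level alone does to the barrier of this one saddle point. By the calculation, going from B3LYP-D3(BJ)/def2-SVP to M06-2X/def2-TZVP//B3LYP-D3(BJ)/def2-SVP, in electronic energy in the gas phase, raises the barrier, counted from the minimum at the reactant end of the path, by 3.3 kcal/mol. In the same way, going from B3LYP-D3(BJ)/def2-SVP to ωB97M-V/def2-TZVP//B3LYP-D3(BJ)/def2-SVP, in electronic energy in the gas phase, raises the barrier, counted from the minimum at the reactant end of the path, by 2.2 kcal/mol.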